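`CO[C@@H:7]1[CH:3]=[CH:6][CH2:9][S:8]1(=O)=O` is a five-membered ring with a sulfur carrying two oxygens. That sulfur, S8, is bonded to C7, which bears a methoxy group, and to C9, a plain methylene end. C3 and C6 hold the ring's one double bond. C7-S8 and C9-S8 both break, and sulfur dioxide leaves. C3-C6 drops to a single bond, while C7-C3 and C6-C9 rise to double bonds. What stays behind is the methoxy diene `C=C/C=C\OC`.

The forecaster judged the barrier from the parent ring without a methoxy group. It reasoned that the donor on C7 would trim that barrier by easing charge or radical character at that carbon. The forecaster reasoned that the lost carbon-sulfur bonds would be repaid by the conjugated diene and the very stable sulfur dioxide, so the reaction should end slightly uphill on the electronic surface.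

Now for the energies of this one saddle point. Energies are given in electronic energy at ωB97M-V/def2-TZVP//B3LYP-D3(BJ)/def2-SVP in the gas phase, unless something else is named, and a barrier is counted from the reactant at its lowest located minimum. The calculation gives a barrier of 28.2 kcal/mol in electronic energy above the reactant at its lowest located minimum at ωB97M-V/def2-TZVP//B3LYP-D3(BJ)/def2-SVP in the gas phase. For the height of the climb, the blind forecast of 30.0 kcal/mol for the barrier in electronic energy above the reactant at its lowest located minimum at ωB97M-V/def2-TZVP//B3LYP-D3(BJ)/def2-SVP in the gas phase came out 1.8 kcal/mol too high, which counts as a hit. The balance between the two sides of the reaction is a reaction energy in electronic energy between the separate, relaxed molecules of the two sides at ωB97M-V/def2-TZVP//B3LYP-D3(BJ)/def2-SVP in the gas phase that comes to 12.4 kcal/mol. The blind forecast of 5.0 kcal/mol for the reaction energy in electronic energy between the separate, relaxed molecules of the two sides at ωB97M-V/def2-TZVP//B3LYP-D3(BJ)/def2-SVP in the gas phase came out 7.4 kcal/mol too low.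

The barrier a chemist quotes depends on the kind of energy, so take them one at a time. With zero-point energy included, the saddle point stands at a barrier of 26.8 kcal/mol in electronic energy with zero-point energy above the reactant at its lowest located minimum at ωB97M-V/def2-TZVP//B3LYP-D3(BJ)/def2-SVP in the gas phase. As enthalpy, the climb is a barrier of 27.0 kcal/mol in enthalpy above the reactant at its lowest located minimum at ωB97M-V/def2-TZVP//B3LYP-D3(BJ)/def2-SVP in the gas phase. The harmonic treatment of free energy gives a barrier of 26.7 kcal/mol in free energy (harmonic, 1 atm) above the reactant at its lowest located minimum at ωB97M-V/def2-TZVP//B3LYP-D3(BJ)/def2-SVP in the gas phase.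

The treatment of low modes after Grimme gives each vibration an entropy between that of a harmonic oscillator and that of a free rotor, closer to the rotor the softer the vibration, while zero-point energy and enthalpy stay harmonic. Treated that way, the climb comes to a barrier of 26.5 kcal/mol in free energy (low modes after Grimme, 1 atm) above the reactant at its lowest located minimum at ωB97M-V/def2-TZVP//B3LYP-D3(BJ)/def2-SVP in the gas phase. The other standard state gives a barrier of 26.7 kcal/mol in free energy (harmonic, 1 M) above the reactant at its lowest located minimum at ωB97M-V/def2-TZVP//B3LYP-D3(BJ)/def2-SVP in the gas phase for the harmonic treatment. For the low-mode treatment it gives a barrier of 26.5 kcal/mol in free energy (low modes after Grimme, 1 M) above the reactant at its lowest located minimum at ωB97M-V/def2-TZVP//B3LYP-D3(BJ)/def2-SVP in the gas phase.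

The structures can also stay put while the method is swapped. Side by side, on the geometries optimised at B3LYP-D3(BJ)/def2-SVP, the saddle point's and those of the minima on both sides, the barrier in electronic energy above the reactant at its lowest located minimum in the gas phase comes to 14.2 kcal/mol at B3LYP-D3(BJ)/def2-SVP, 19.8 kcal/mol at B3LYP-D3(BJ)/def2-TZVP, 22.8 kcal/mol at M06-2X/6-311+G(d,p), 27.6 kcal/mol at ωB97X-D/def2-TZVP and 28.2 kcal/mol at ωB97M-V/def2-TZVP. Going through that list one method at a time, set against B3LYP-D3(BJ)/def2-SVP, B3LYP-D3(BJ)/def2-TZVP//B3LYP-D3(BJ)/def2-SVP raises the barrier, counted from the reactant at its lowest located minimum, by 5.6 kcal/mol, both in electronic energy in the gas phase. Next in the series, set against B3LYP-D3(BJ)/def2-SVP, M06-2X/6-311+G(d,p)//B3LYP-D3(BJ)/def2-SVP raises the barrier, counted from the reactant at its lowest located minimum, by 8.6 kcal/mol, both in electronic energy in the gas phase. Finally, set against B3LYP-D3(BJ)/def2-SVP, ωB97X-D/def2-TZVP//B3LYP-D3(BJ)/def2-SVP raises the barrier, counted from the reactant at its lowest located minimum, by 13.4 kcal/mol, both in electronic energy in the gas phase.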